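A: Start from the structure, `C[N:4]1[CH2:8]C(O)[CH2:9]1`. It is a four-membered ring of N4, C8, a carbinol carbon and C9. N4 carries a methyl group. C8 and C9 are both methylene carbons, each bonded to N4 on one side and to the carbon bearing the hydroxyl group on the other.

B: And what leaves?

A: One hydrogen from each methylene. C8-H8 breaks, C9-H9 breaks, and H8-H9 forms, so dihydrogen departs. What remains is `C[N+:4]1=[CH:9]C(O)[CH-:8]1`, drawn with a positive formal charge on N4 and a negative one on C8, and N4-C9 rises to a double bond.

B: H8 and H9 sit on carbons that are joined through N4. Which atoms take part at the saddle point?

A: H8, C8, N4, C9 and H9; there the reacting atoms form a ring of five atoms. The geometries were optimised at B3LYP-D3(BJ)/def2-SVP.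

B: Then two questions. How high is the barrier, and how does the number differ when other levels are applied to these structures?

A: The convention comes before any energy: what follows is electronic energy at B3LYP-D3(BJ)/def2-SVP in the gas phase wherever nothing else is named, with each barrier counted from the minimum at the reactant end of the path.

B: Take the dispersion term to begin with.

A: The calculation finds that at B3LYP-D3(BJ)/def2-SVP, in electronic energy, the D3(BJ) dispersion term lowers the barrier, counted from the minimum at the reactant end of the path, by 1.1 kcal/mol.

B: And the change to the other level, with its other basis set?

A: Here, set against B3LYP-D3(BJ)/def2-SVP, M06-2X/def2-TZVP//B3LYP-D3(BJ)/def2-SVP raises the barrier, counted from the minimum at the reactant end of the path, by 4.7 kcal/mol, both in electronic energy in the gas phase.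

B: Now the barriers themselves, in that order of levels.

A: For the loss of dihydrogen from C8 and C9, the barrier in electronic energy above the minimum at the reactant end of the path in the gas phase, always with the saddle point and the minima on both sides as optimised at B3LYP-D3(BJ)/def2-SVP, comes to 81.3 kcal/mol at B3LYP-D3(BJ)/def2-SVP, 82.4 kcal/mol at B3LYP/def2-SVP and 86.0 kcal/mol at M06-2X/def2-TZVP.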